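`Fc1ccc([C:3]#[N+:5][O-:9])cc1.CS[C:4]#[C:8]C`

C3-C4 and O9-C8: these are the two bonds you have to make in `Fc1ccc([C:3]#[N+:5][O-:9])cc1.CS[C:4]#[C:8]C>>CS[c:4]1[c:3](-c2ccc(F)cc2)[n:5][o:9][c:8]1C`. As drawn, from left to right, this step is a 1,3-dipolar cycloaddition of a nitrile oxide to an alkyne.

What are the two molecules? On the left stands `[O-:9][N+:5]#[C:3]c1ccc(F)cc1`. Its three reacting atoms form a chain, C3, N5 and O9. C3 is triple-bonded to N5, N5 carries the formal positive charge, and O9, singly bonded to N5, carries the formal negative charge. C3 has one other substituent, a benzene ring with a fluorine atom para to the point of attachment. The partner is `C[C:8]#[C:4]SC`, whose alkyne carbons are C4 and C8, joined by a triple bond. What sits on them? C4 carries a methylthio group, bonded through sulfur, and C8 carries a methyl group. Neither carbon bears a hydrogen.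

Which end is joined to which? As drawn, C3 is bonded to C4, the carbon with the sulfur, and O9 is bonded to C8, the carbon with the methyl group. And the multiple bonds? C3-N5 drops to a double bond, and C4-C8 drops to a double bond. Does any bond break outright? None does. N5-O9 is drawn as a single bond on both sides of the arrow.

What you get is `CS[c:4]1[c:3](-c2ccc(F)cc2)[n:5][o:9][c:8]1C`, with a new ring of five atoms, closed by C3-C4 and O9-C8, and with the formal charges gone. In it C3 bears the fluorinated benzene ring, C4 the methylthio group and C8 the methyl group, while N5 and O9 are bonded to ring atoms alone.

Counted from the separated molecules; in this class two molecules meet at the saddle point; all at B3LYP-D3(BJ)/def2-SVP, geometries and harmonic frequencies too, as ideal gases at 298.15 K and 1 atm each. Added here are the changes in zero-point energy and thermal enthalpy and the entropy term, which is minus the temperature times the change in entropy. 10.2 kcal/mol in electronic energy, 23.6 kcal/mol in free energy: a correction of +13.4 kcal/mol. By itself the entropy term is +13.2 kcal/mol: two molecules that moved freely are one unit at the saddle point, and that motion is now vibration. 118 reactions counted for the class: a median correction of +13.4 kcal/mol, four in five between +11.8 kcal/mol and +15.2 kcal/mol; here it lies inside that range. Among these reactions a correction of +13.4 kcal/mol brought the electronic barrier to the one in free energy, within a margin of 1.8 kcal/mol, in at least four cases in five. For this reaction the sum is 23.6 kcal/mol, the computed barrier 23.6 kcal/mol: a gap of 0.0 kcal/mol, inside the margin.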